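`[BH3-:5][NH3+:9].COc1cccc([C:6](C(F)F)=[O:4])c1>>[BH2:5][NH2:9].COc1cccc([C@H:6](C(F)F)[OH:4])c1`

`[BH3-:5][NH3+:9].COc1ccccc1[C:6](C(F)F)=[O:4]>>[BH2:5][NH2:9].COc1ccccc1[C@@H:6](C(F)F)[OH:4]`

One class holds both reactions shown: taken from left to right as drawn, either one is a transfer of two hydrogens from an amine borane to a carbonyl group.

The single change between the two structures is the place of the methoxy group on the benzene ring: the 3-methoxyphenyl member carries it meta to the ring carbon bonded to C6, the 2-methoxyphenyl member ortho to that carbon. On the left-hand side of each reaction stand the amine borane, with H5 on B5 and H9 on N9, and an aryl ketone, whose carbonyl carbon C6 holds O4, the difluoromethyl group and the ring. On the right-hand side stand a neutral boron-nitrogen compound and a secondary alcohol. The bond changes are the same in both members. H9-O4 forms, which gives the hydroxyl group, and H5-C6 forms, which puts a hydrogen on C6. H9-N9 breaks and B5-H5 breaks. C6-O4 drops to a single bond. The formal charges that B5 and N9 carry on the left-hand side are gone on the right-hand side. The methoxy group stands on none of the atoms whose bonds change, on either side of either reaction, and the ring carbon bonded to C6 lies between the group and C6. Counted along the ring, the methoxy oxygen stands three bonds from C6 in the 2-methoxyphenyl member and four bonds from C6 in the 3-methoxyphenyl member.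

The reaction energies compared are electronic ones, from the single level B3LYP-D3(BJ)/def2-SVP; two reaction energies within 1.0 kcal/mol of each other are too close to call; otherwise the more negative one is named as the lower; in the solvent model no structure is relaxed again: reactants and products stand as optimised in the gas phase; right-hand side less left-hand side, taken between the separate, relaxed molecules of the two sides: that is either member's reaction energy.

The 3-methoxyphenyl member's reaction energy in the gas phase amounts to -22.0 kcal/mol, the 2-methoxyphenyl member's to -25.3 kcal/mol; the two differ by 3.3 kcal/mol, with the 2-methoxyphenyl member the lower.

Taken in a conductor-like polarizable continuum model of toluene, the reaction energy is -16.5 kcal/mol in the 3-methoxyphenyl member's case and -19.1 kcal/mol in the 2-methoxyphenyl member's: a difference of 2.6 kcal/mol, and the 2-methoxyphenyl member lies lower.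

On paper, the 2-methoxyphenyl member's reaction forwards and the 3-methoxyphenyl member's backwards add up to an exchange, whose energy is the 2-methoxyphenyl member's reaction energy less the 3-methoxyphenyl member's.

On going from the gas phase to the conductor-like model of toluene the reaction energy of the 3-methoxyphenyl member shifts by +5.5 kcal/mol, the one of the 2-methoxyphenyl member by +6.2 kcal/mol; that takes the difference from -3.3 kcal/mol to -2.6 kcal/mol: a change of 0.7 kcal/mol.

The count for this class covers 271 pairs built from 249 reactions: this change of medium shifts a reaction energy by 5.8 kcal/mol and the difference within a pair by 0.4 kcal/mol, median sizes; in eight pairs out of ten the difference changes by at most 0.7 kcal/mol; a lower member can be named in the gas phase in 198 pairs: in the conductor-like model of toluene the same member is lower in 190, the other in none, and the call is too close in 8; this pair is part of that count.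

Looking ahead to the next pair of this class, take the difference in the conductor-like model of toluene to be its value in the gas phase: within 0.7 kcal/mol of that value eight times out of ten; the lower member stays the lower in 190 of 198 pairs that can be ranked; for a single reaction energy the median shift is 5.8 kcal/mol, two times the difference's 0.4 kcal/mol or more; the counts compare one setting with the other and give no verdict on the continuum model.

This pair's own difference changes by 0.7 kcal/mol between the two settings, within the rule's 0.7 kcal/mol; and the 2-methoxyphenyl member keeps the lower reaction energy from the gas phase to the conductor-like model of toluene.

How often such an estimate holds was counted on some computed cases of the class; for further cases it may hold less often.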